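`CC[C:5](C)=[N+:2]=[N-:6].COC(=O)C[C:8]#[CH:3]>>CC[C@@:5]1(C)[N:2]=[N:6][CH:3]=[C:8]1CC(=O)OC`

`CC[C:5](C)=[N+:2]=[N-:6].c1cc([C:8]#[CH:3])ccn1>>CC[C@@:5]1(C)[N:2]=[N:6][CH:3]=[C:8]1c1ccncc1`

One class holds both reactions shown: taken from left to right as drawn, either one is a 1,3-dipolar cycloaddition of a diazo compound to an alkyne.

Notes to self on this pair. Same in both members: the diazo compound on the left-hand side, where C5 carries an ethyl and a methyl group and is bonded to N2, and N2 is bonded to the end atom N6. N2 bears the plus charge, N6 the minus charge. Also the same: the alkyne partner is terminal, with the triple bond C8-C3 and a hydrogen on C3. The right-hand side of each member is one molecule with a ring of five atoms: C5, N2, N6, C3, C8. Bonds as drawn, for both members: C5-C8 forms and N6-C3 forms. C5-N2 drops to a single bond. C8-C3 is triple on the left-hand side and double on the right-hand side. No bond between two atoms is gone outright; the two formal charges are gone. The changed group sits directly on C8, an atom whose bonds change, on both sides. In the (methoxycarbonyl)methyl member, a methylene carbon on C8 carries the methyl ester group. In the 4-pyridyl member, a pyridine ring is joined to C8 through the ring carbon opposite its nitrogen.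

Right-hand side less left-hand side, taken between the separate, relaxed molecules of the two sides: that is either member's reaction energy; gas phase and electronic energy are common to the four reaction energies; two reaction energies within 1.0 kcal/mol of each other are too close to call; otherwise the more negative one is named as the lower; the same structures, those optimised at B3LYP-D3(BJ)/def2-SVP, are used at both levels.

At B3LYP/def2-SVP the reaction energy of the (methoxycarbonyl)methyl member is -48.9 kcal/mol and that of the 4-pyridyl member -47.1 kcal/mol: the (methoxycarbonyl)methyl member is lower in reaction energy by 1.8 kcal/mol.

The (methoxycarbonyl)methyl member's reaction energy at B3LYP-D3(BJ)/def2-SVP amounts to -59.6 kcal/mol, the 4-pyridyl member's to -57.2 kcal/mol; the difference comes to 2.4 kcal/mol, and the lower value belongs to the (methoxycarbonyl)methyl member.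

Run the 4-pyridyl member's reaction forwards and the (methoxycarbonyl)methyl member's backwards, on paper: the energy of that exchange is the 4-pyridyl member's reaction energy less the (methoxycarbonyl)methyl member's.

As the level changes, the (methoxycarbonyl)methyl member's reaction energy shifts by -10.7 kcal/mol, the 4-pyridyl member's by -10.1 kcal/mol; that takes the difference from +1.8 kcal/mol to +2.4 kcal/mol: a change of 0.6 kcal/mol.

Within the class (329 counted pairs from 315 reactions), the median shift of a reaction energy is 6.8 kcal/mol in size, the median change of a difference 0.7 kcal/mol; eight in ten differences change by 1.7 kcal/mol or less; a lower member can be named at B3LYP/def2-SVP in 241 pairs: at B3LYP-D3(BJ)/def2-SVP the same member is lower in 218, the other in 5, and the call is too close in 18; that count includes this pair.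

Given a further pair from this class, estimate the difference at B3LYP-D3(BJ)/def2-SVP by the one at B3LYP/def2-SVP; eight times out of ten the two lie within 1.7 kcal/mol; the lower member stays the lower in 218 of 241 pairs that can be ranked; for a single reaction energy the median shift is 6.8 kcal/mol, two times the difference's 0.7 kcal/mol or more; the 1.7 kcal/mol reflects how the differences scatter, not how accurate either level is.

Carried over unchanged, this pair's difference would be off by 0.6 kcal/mol, within the 1.7 kcal/mol allowed; the ranking is the same both times: the (methoxycarbonyl)methyl member lies lower at B3LYP/def2-SVP and at B3LYP-D3(BJ)/def2-SVP.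

How often such an estimate holds was counted on some computed cases of the class; for further cases it may hold less often.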